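`CS/[CH:6]=[CH:2]/[CH:5]=[CH2:9].C=CC(=O)[CH:8]=[CH2:3]`

Two new bonds have to be made here, C9-C3 and C6-C8. C9-C5 drops to a single bond, C2-C6 drops to a single bond and C3-C8 drops to a single bond, while C5-C2 rises to a double bond. The diene `C=C/C=C/SC` and the ketone `C=CC(=O)C=C` close a ring of six atoms in this way, and the ketone's other vinyl arm stays outside the ring as drawn. The whole step, for the methylthio member, is `CS/[CH:6]=[CH:2]/[CH:5]=[CH2:9].C=CC(=O)[CH:8]=[CH2:3]>>C=CC(=O)[C@@H:8]1[C@@H:6](SC)[CH:2]=[CH:5][CH2:9][CH2:3]1`.

Where does the one change sit? The other reaction uses the diene `[CH2:9]=[CH:5]/[CH:2]=[CH:6]/C`: the methylthio group on C6 is replaced by a methyl group, and the ketone is unchanged. C6 is an atom that gains a bond. The group sits directly on a reacting atom, and the other end of the diene, C9, is a plain methylene end. What does the exchange do to the barrier? Does the new bond at C6 look different at the transition state, and does the bond at the other end of the diene take any part in a difference?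

How high is the barrier in each case? Energies enter at this point: the level is ωB97M-V/def2-TZVP//B3LYP-D3(BJ)/def2-SVP in the gas phase and the energies are given in electronic energy, unless something else is named; a barrier is counted from the separated molecules. The members are compared by their exo transition states, and the endo ones are left out. The calculation finds that going from the methyl member to the methylthio member lowers the barrier in electronic energy above the separated molecules at ωB97M-V/def2-TZVP//B3LYP-D3(BJ)/def2-SVP in the gas phase by 2.5 kcal/mol, from 15.2 kcal/mol to 12.7 kcal/mol.

That settles the height, and the two saddle points come next. The bond to ask about now is C6-C8, the one that starts at the atom bearing the group. In the optimised structures, C6-C8 at the transition state of the methyl member, 2.66 Å, is shorter than that bond at the transition state of the methylthio member, 2.75 Å.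

What of C9-C3, at the other end of the diene, and how far has each new bond come? The bond orders are of Wiberg's kind, in the IAO basis, at B3LYP-D3(BJ)/def2-SVP. The two members are about the same in the C9-C3 distance, the share of its change in bond order that C9-C3 has made and the share of its change in bond order that C6-C8 has made, all at the transition state.

Within each transition state the two new bonds can be set against each other. C9-C3 is further along than C6-C8 at the transition state of the methylthio member, and at the transition state of the methyl member, C6-C8 is less advanced than C9-C3. Where on the path from the reactants to the product do the two saddle points lie? The transition state is early in both members.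

Where does the step end? The products `C=CC(=O)[C@H:8]1[CH2:3][CH2:9][CH:5]=[CH:2][C@@H:6]1SC` and `C=CC(=O)[C@@H:8]1[CH2:3][CH2:9][CH:5]=[CH:2][C@H:6]1C` each hold a six-membered ring, with the group on C6 beside C8, the ring atom that carries the ketone's carbonyl carbon. In the calculation, the reaction energy in electronic energy between the separate, relaxed molecules of the two sides at ωB97M-V/def2-TZVP//B3LYP-D3(BJ)/def2-SVP in the gas phase for the methyl member, -45.6 kcal/mol, and that for the methylthio member, -45.8 kcal/mol, are about the same.

How far does the difference hang on the method? A second computed pair stands beside the one above, and the barrier in electronic energy above the separated molecules at B3LYP-D3(BJ)/def2-SVP in the gas phase for the methylthio member, 4.3 kcal/mol, is lower than that for the methyl member, 7.8 kcal/mol.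

Does the C6-C8 distance at the transition state go along with the barrier here?

In this pair the lower barrier in electronic energy above the separated molecules at ωB97M-V/def2-TZVP//B3LYP-D3(BJ)/def2-SVP in the gas phase goes with the longer C6-C8 distance at the transition state.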